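Which bonds change in the reaction `O=[C:7]=[CH2:6].COC=[C:3]=[O:5]>>CO/C=[C:3]1\[CH2:6][C:7](=O)[O:5]1`, what sits at the reacting atoms, and how does the barrier of this step stand among those of its class? C6-C3 and C7-O5 have to be made, C6-C7 drops to a single bond, and C3-O5 drops to a single bond. The step drawn here, read from left to right, is a [2+2] cycloaddition of two ketenes to a 4-alkylidene beta-lactone (the diketene type).

One partner, `[CH2:6]=[C:7]=O`, is the parent ketene. Its methylene end C6 bears two hydrogens and is double-bonded to C7, the central carbon, and C7 carries a terminal oxygen through another double bond. The other partner, `COC=[C:3]=[O:5]`, is methoxyketene. Its central carbon C3 is double-bonded to the terminal oxygen O5, and on its other side C3 is double-bonded to a carbon that bears one hydrogen and the methoxy group. That methoxy-bearing carbon is no reacting atom, and its double bond to C3 stands in both the reactant and the product as drawn. The reacting pairs are therefore C6-C7 of the parent ketene and C3-O5 of methoxyketene. The methylene carbon C6 joins the central carbon C3, and the central carbon C7 joins the oxygen O5. No atom is lost: every atom of both partners stands in the product.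

In `CO/C=[C:3]1\[CH2:6][C:7](=O)[O:5]1` the new bonds C6-C3 and C7-O5 close a four-membered ring of C3, C6, C7 and O5. C3 now bears the exocyclic double bond to the methoxy-bearing carbon, C7 bears a carbonyl oxygen outside the ring, and C6 is a ring methylene.

Geometries from B3LYP-D3(BJ)/def2-SVP; on them electronic energies in the gas phase, barriers from the separated molecules. This step's barrier reads 15.6 kcal/mol at B3LYP/def2-SVP and 11.5 kcal/mol at B3LYP-D3(BJ)/def2-SVP, a move by -4.1 kcal/mol. The 266 steps of its class computed alike show -6.1 kcal/mol in the median for that change, eight of ten between -7.6 kcal/mol and -4.8 kcal/mol: this step lies over the upper end of that span. Add the class's median to a barrier at B3LYP/def2-SVP: in eight of ten or more of these steps the sum lay within 1.5 kcal/mol of the barrier at B3LYP-D3(BJ)/def2-SVP; on a next step of the class allow for as much. For this step the sum is 9.5 kcal/mol and the barrier at B3LYP-D3(BJ)/def2-SVP 11.5 kcal/mol: 2.0 kcal/mol apart, outside the allowance.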